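This case concerns a ring whose two carbon atoms are both fully substituted. The reactant `CCC1(CC)N=NC(CC#N)(CC#N)S1` is a five-membered ring of two carbons and three heteroatoms: one sulfur and two nitrogens. In the labelled drawing `CC[C:4]1(CC)[N:5]=[N:6][C:9](CC#N)(CC#N)[S:3]1`, C4 bears two ethyl groups and C9 bears two cyanomethyl groups, and each cyano group is attached to C9 through a methylene carbon. S3 is bonded to both C4 and C9. N5 and N6, joined to each other by a double bond, complete the ring between the same two carbons.

The step as drawn is `CC[C:4]1(CC)[N:5]=[N:6][C:9](CC#N)(CC#N)[S:3]1>>CC[C:4](CC)=[S+:3][C-:9](CC#N)CC#N.[N:5]#[N:6]`. As drawn, from left to right, this step is a loss of dinitrogen from a 2,5-dihydro-1,3,4-thiadiazole to a reactive thiocarbonyl ylide, which goes on to a thiirane in the Barton-Kellogg olefination.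

Read from the two sides of that equation, C4-N5 and N6-C9 break. N5-N6 rises to a triple bond as N5 and N6 leave as dinitrogen, `N#N`, and the remaining fragment `CC[C:4](CC)=[S+:3][C-:9](CC#N)CC#N` keeps C4 and C9 on S3. In that fragment C4-S3 rises to a double bond, S3 carries a formal positive charge and C9 a formal negative charge. The ethyl groups on C4 and the cyanomethyl groups on C9 stay in place on both sides of the equation. These are statements about connectivity alone, and they carry no energy.

What the drawings leave open is how high the path climbs and where on it the transition state stands. For those matters the account turns to the calculation. Unless something else is named, barriers are counted from the minimum at the reactant end of the path and given in electronic energy, in the gas phase, at B3LYP-D3(BJ)/def2-SVP. The bond orders are of Wiberg's kind, in the IAO basis. The path runs in one stage.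

Where does the transition state lie? 42% of the stretch of the path in which the bonds change lies before the transition state. How high does it stand? The climb to it comes out as a 32.1 kcal/mol barrier at B3LYP-D3(BJ)/def2-SVP in the gas phase, in electronic energy, above the minimum at the reactant end of the path. Beside it stands a 36.8 kcal/mol barrier at ωB97M-V/def2-TZVP//B3LYP-D3(BJ)/def2-SVP in the gas phase, in electronic energy, above the minimum at the reactant end of the path.

How far have C4-N5 and N6-C9 changed at the transition state? The two breaking bonds have made 58% of their change in bond order at the transition state, on average: by that measure (under 40% early, over 60% late) it is central; where it lies on the way, in per cent of the stretch, is another measure.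

The atoms to look at from here on are C4, N5, N6 and C9. The point at 49% of the stretch of the path in which the bonds change has an electronic energy at B3LYP-D3(BJ)/def2-SVP in the gas phase of 31.7 kcal/mol above the minimum at the reactant end of the path, with 2.12 Å for C4-N5 (bond order 0.33), 2.18 Å for N6-C9 (0.32). Then, for C4-N5 and N6-C9, the point at 98% of that stretch has an energy of 20.6 kcal/mol, with 2.66 Å for C4-N5 (bond order 0.06), 2.70 Å for N6-C9 (0.06).

From the point at 98% of that stretch the energy has 5.7 kcal/mol yet to fall to the minimum at the product end of the path. For the step as drawn, the calculation finds a 14.9 kcal/mol reaction energy at B3LYP-D3(BJ)/def2-SVP in the gas phase, in electronic energy, between the minima at the two ends of the path. This step's reaction energy is better taken from ωB97M-V/def2-TZVP, which on the same geometries gives +12.5 kcal/mol.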